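The forecaster could see the structures, the bonds that change, the level and the medium, and it could see no number of the calculation. The reaction stood before it like this: `C#CC[N@H+:11]([C@@H]1C[C@@H](O)c2ccccc21)[C@:8](Oc1ccccc1)(OC(C)(C)C)[O-:10].c1c[c:2](=[O:3])[nH:5]cc1>>O[C@@H]1C[C@@H]([N:11](CC#C)[C@:8](Oc2ccccc2)(OC(C)(C)C)[OH:10])c2ccccc21.c1[c:2]([n:5]ccc1)[OH:3]`. The step is a proton relay via 2-pyridone which converts a zwitterionic tetrahedral adduct into the neutral form.

What do the drawn structures offer? In the substrate N11 carries H11 and a formal positive charge, and it is bonded to C8. The same carbon carries O10, with a formal negative charge, and also a phenoxy group and a tert-butoxy group. N11 bears a chain with a terminal alkyne and a five-membered ring fused to a benzene ring. In the pyridone N5 carries H5, and C2 carries O3. Two bonds form, O10-H5 and H11-O3, and two break, N11-H11 and N5-H5. In the products O10 carries the former H5, O3 carries the former H11, and N5 carries no hydrogen.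

What would the forecaster make of this? It reasoned that a charge pair with nothing around it would lie high in energy. It concluded that neutralisation should release much energy. It inferred an early saddle point with respect to H11. It expected N11-H11 to be stretched only modestly and H11-O3 to remain long.

And the height of the climb? The forecaster pictured the reactants as held by strong charge-assisted contacts. It reasoned that they should need only slight reorganisation. It thought the cost would arise mostly from changes in the ring, set against charge neutralisation.

How high is the climb in the calculation? The neural network potential OrbMol v2 gave both geometries and energies. The zero is the minimum on the reactant side, in gas-phase electronic energy, except where stated; at the reactant end the molecules form a single complex. The step comes with a 0.0 kcal/mol reaction energy, from start to end of the path, the products staying together as one complex. At this level and from this zero, that falls short of the large release of energy that the forecaster expected. For the forward direction, the calculation finds a barrier of 7.2 kcal/mol. The blind guess of 3.0 kcal/mol for the barrier lay 4.2 kcal/mol too low. The barrier comes from one initial conformer.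

How do the bonds at C8 and C2 look at the transition state? Bond orders are Wiberg values, by GFN2-xTB. The computed structure has C8-O10 with a bond order of 1.09 at the saddle, N11-C8 with a bond order of 0.84 and O3-C2 with a bond order of 1.33.

Where does H5 stand, between N5 and O10? The pyridone among the reactants has an N5-H5 separation of 1.04 Å at the reactant end. The saddle point shows N5-H5 measuring 1.48 Å at the transition state, beside O10-H5 of length 1.07 Å in the transition structure. The bond orders of this picture are N5-H5 with a bond order of 0.23 and O10-H5 with a bond order of 0.62. The neutral adduct among the products has O10-H5 at 0.99 Å at the path's product end.

That leaves H11, between N11 and O3. The substrate among the reactants has N11-H11 at 1.04 Å at the reactant end. For the same hydrogen the transition state shows N11-H11 with a bond order of 0.62 in the transition state and an N11-H11 distance of 1.14 Å at the transition state. The forecast of 1.13 Å for N11-H11 turned out 0.01 Å too short.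

On the other side of H11 stands the pyridone oxygen. The second product has H11-O3 at 0.99 Å at the path's end. The computed saddle point has H11-O3 with a bond order of 0.26 in the transition structure and an H11-O3 distance of 1.41 Å in the transition structure. The forecast of 1.42 Å for H11-O3 ended up 0.01 Å too long. The potential aims to copy ωB97M-V with def2-TZVPD. One shift fitted to DFT on steps of this kind lowered the energy of the saddle point by three tenths of a kcal/mol.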